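Notes on this step. The forecaster's first look, with only the structures to go on: `c1cc(ccc1Nc1n[c:9](cs1)[CH:5]C)CCCC.C([CH:8]=[CH2:3])#N>>C[C@@H:5]([c:9]1csc(n1)Nc1ccc(cc1)CCCC)[CH2:3][CH:8]C#N`. The forecaster reasoned that the radical at C5 would attack the terminal carbon C3 of the acrylonitrile.

The change drawn is an addition of a carbon radical to an alkene with an acceptor group.

Reading the drawing: the substrate carries its unpaired electron on C5, a carbon that bears a methyl group and is bonded to C9 of a five-membered ring holding sulfur and nitrogen. An amine nitrogen joins that ring to a butyl-substituted benzene ring. In the acrylonitrile, C3 is the methylene end of the alkene and C8 bears the cyano group. In the drawn product, C5-C3 is a new bond, C3-C8 becomes a single bond, and C8 carries the unpaired electron.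

The forecaster reasoned that the radical would spread into the ring, much as a benzylic radical would. It judged the radical fairly stable and only moderately reactive. The forecaster expected the amino-substituted ring to make the radical somewhat nucleophilic. It argued that this would suit an alkene made electron-poor by its cyano group. That polar help should bring the barrier below that of addition to a simple alkene. Losing the delocalisation at C5 for the weaker help of the cyano group should keep the step only moderately downhill. The forecaster expected a reasonably early transition state, with a long forming bond, slightly longer than for a simple alkyl radical.

For the height, the forecaster pictured the partners held together in the gas phase by dispersion and by attraction among the cyano group, the ring system and the amine hydrogen. Part of that binding should be gone at the transition state, and the forecaster reasoned that the barrier would climb by that part. It concluded that this lost binding would come on top of the intrinsic barrier expected for a stabilised secondary radical.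

Both energies and geometries were obtained with OrbMol v2 (a neural network potential).

Counting starts at the two partners' complex, in gas-phase electronic energy.

Now the climb: the calculation arrives at a barrier that comes to 11.9 kcal/mol. The blind forecast of 12.0 kcal/mol for the barrier lies 0.1 kcal/mol over the calculated value. Only one starting conformer and arrangement of the partners was followed.

For the step as a whole there is a -14.7 kcal/mol reaction energy from one end of the path to the other.

Then the geometry. On the alkene side, the optimised structures have C3-C8 of length 1.33 Å at the path's reactant end, C3-C8 at 1.37 Å at the saddle point and C3-C8 at 1.49 Å at the path's end. The bond joining the ring to the radical carbon shows C9-C5 at 1.39 Å at the path's start, C9-C5 at 1.44 Å at the transition state and C9-C5 at 1.50 Å at the product end. The new bond shows C5-C3 at 1.55 Å at the path's end and C5-C3 at 2.18 Å at the saddle. The guess of 2.29 Å for C5-C3 is 0.11 Å longer than the calculated value. The potential was trained to match ωB97M-V in def2-TZVPD.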